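`O=[N+]([O-])/[CH:5]=[CH:4]/[CH:7]=[CH2:8].NC(=O)[CH:1]=[CH2:6]`

Let us begin with the bonds. Two bonds form, C8-C1 and C5-C6. They join the diene `[CH2:8]=[CH:7]/[CH:4]=[CH:5]/[N+](=O)[O-]` to the alkene `[CH2:6]=[CH:1]C(N)=O`, and the product `NC(=O)[C@H:1]1[CH2:8][CH:7]=[CH:4][C@@H:5]([N+](=O)[O-])[CH2:6]1` holds a ring of six carbon atoms. Inside the diene, C8-C7 and C4-C5 each drop to a single bond, while C7-C4 rises to a double bond. In the alkene, C1-C6 drops to a single bond. At the saddle point the reacting atoms form a ring of six atoms, endo, with the diene s-cis.

You now ask how high the barrier is. Which barrier do you mean? In which kind of energy, and counted from where? We need a convention: barriers are counted from the separated molecules; unless something else is named they are given in electronic energy, in the gas phase, at ωB97M-V/def2-TZVP//B3LYP-D3(BJ)/def2-SVP. On that convention the calculation finds a barrier in electronic energy above the separated molecules at ωB97M-V/def2-TZVP//B3LYP-D3(BJ)/def2-SVP in the gas phase that comes to 16.4 kcal/mol.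

Now walk through the kinds of energy with me. What does the zero-point energy do? The answer is a barrier in electronic energy with zero-point energy above the separated molecules at ωB97M-V/def2-TZVP//B3LYP-D3(BJ)/def2-SVP in the gas phase that comes to 18.5 kcal/mol. Next comes a barrier in enthalpy above the separated molecules at ωB97M-V/def2-TZVP//B3LYP-D3(BJ)/def2-SVP in the gas phase that comes to 17.5 kcal/mol. And the free energy? Here you meet a barrier in free energy (harmonic, 1 atm) above the separated molecules at ωB97M-V/def2-TZVP//B3LYP-D3(BJ)/def2-SVP in the gas phase that comes to 32.0 kcal/mol. Treat the low modes differently and you have a barrier in free energy (low modes after Grimme, 1 atm) above the separated molecules at ωB97M-V/def2-TZVP//B3LYP-D3(BJ)/def2-SVP in the gas phase that comes to 32.6 kcal/mol.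

One choice remains within the free energy. The standard state fixes the concentration at which every species is counted, one mole per litre for dissolved species as against the pressure of one atmosphere used for a gas. With that change the harmonic value becomes a barrier in free energy (harmonic, 1 M) above the separated molecules at ωB97M-V/def2-TZVP//B3LYP-D3(BJ)/def2-SVP in the gas phase that comes to 30.1 kcal/mol.

So much for the kind of energy. From where do you count? The two partners can meet in a complex ahead of the saddle point, and that complex is a starting point of its own. Computed from there, the step shows a barrier in electronic energy above the complex of the two partners at ωB97M-V/def2-TZVP//B3LYP-D3(BJ)/def2-SVP in the gas phase that comes to 20.6 kcal/mol. In free energy the same starting point yields a barrier in free energy (harmonic, 1 M) above the complex of the two partners at ωB97M-V/def2-TZVP//B3LYP-D3(BJ)/def2-SVP in the gas phase that comes to 25.4 kcal/mol. How far apart do the two zeros lie at the level of the geometry? There, counted from the complex of the two partners the barrier in electronic energy at B3LYP-D3(BJ)/def2-SVP in the gas phase is 5.6 kcal/mol higher than counted from the separated molecules. The depth of the complex is no sharp number here: in a double-zeta basis close partners borrow each other's basis functions, and that lowers both the complex and the transition state by a few kcal/mol against the separated molecules.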